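Two bonds have to be made in `CC/[CH:9]=[N+:8](/C)[O-:4].N#CC[N:5]=[CH2:7]>>CC[C@H:9]1[N:8](C)[O:4][N:5](CC#N)[CH2:7]1`: C9-C7 and O4-N5. What gives way is one bond of each double bond: C9-N8 drops to a single bond, and C7-N5 drops to a single bond.

The step drawn here, read from left to right, is a 1,3-dipolar cycloaddition of a nitrone to an imine.

This way round is one of two ways in which these two partners could add; calculation alone does not settle which way such partners take in an experiment.

What does the nitrone bring? It brings a chain of three atoms: C9, N8 and O4. C9 bears an ethyl group and one hydrogen and is double-bonded to N8. N8 carries a methyl group and the formal positive charge. O4, singly bonded to N8, carries the formal negative charge.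

What does the imine bring? It brings two atoms, C7 and N5, joined by a double bond. C7 is a methylene end, and N5 bears a cyanomethyl group.

How do the ends pair up? C9, the carbon end of the nitrone, is joined to C7, the methylene end of the imine. O4, the oxygen end of the nitrone, is joined to N5.

What is new in the product? It is a neutral five-membered ring of C9, N8, O4, N5 and C7. O4 now stands between two nitrogens, and C9 is a stereocentre, drawn in one configuration.

One level throughout, B3LYP-D3(BJ)/def2-SVP, geometries and harmonic frequencies included; 298.15 K, ideal gases at 1 atm each; in this class two molecules meet at the saddle point; each barrier is taken from the separated molecules.

Zero-point energy, thermal enthalpy and entropy all change on the way up; the first two changes, and minus the temperature times the third, make the electronic barrier a free energy of activation.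

The correction of +14.3 kcal/mol carries this step's electronic barrier, 13.0 kcal/mol, to the barrier in free energy, 27.3 kcal/mol.

Two molecules become one unit at the saddle point, so free motion turns into vibration: the entropy term alone comes to +13.4 kcal/mol.

65 of this class's steps give a median correction of +15.0 kcal/mol; their middle four fifths span +14.4 kcal/mol to +15.8 kcal/mol; the step told here lies under that range.

Adding 15.0 kcal/mol to the electronic barrier of each of these steps gave the one in free energy to within 0.8 kcal/mol in at least four cases in five: the margin to keep.

Here: 13.0 kcal/mol plus 15.0 kcal/mol makes 28.0 kcal/mol, against 27.3 kcal/mol computed: 0.7 kcal/mol apart, inside the margin; the margin is the longer of that range's two sides from the median, so a step beyond the end nearer the median can still lie inside it.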